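The bonds at stake in `COc1cccc(-c2cc[c:9]([N:1]=[N+:5]=[N-:2])[n:3]c2)c1>>COc1cccc(-c2cc[c:9]3[n:1][n:5][n:2][n:3]3c2)c1` are three. N3-N2 is the one that forms: the ring nitrogen N3 closes onto N2, the end atom of the azide group. No bond breaks as drawn. C9-N1 and N5-N2 stay in place as links of the new ring, and their bond orders change, C9-N1 up and N5-N2 down. The product carries a five-membered ring of C9, N1, N5, N2 and N3, which shares C9 and N3 with the six-membered ring. The methoxyphenyl group takes no part in any bond that changes.

As drawn, from left to right, this step is an azide-tetrazole ring closure.

The saddle point of this step and the minima on both sides were optimised at B3LYP-D3(BJ)/def2-SVP, and every other level here is a single point on those geometries. Two further levels stand beside the geometry's own: B3LYP/6-31G(d) and ωB97M-V/def2-TZVP. What does going to each of them do to the barrier of this one saddle point? How high is that barrier at each level? And where does the product lie against the reactant?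

Barriers are counted from the reactant at its lowest located minimum; unless something else is named they are given in electronic energy, in the gas phase, at B3LYP-D3(BJ)/def2-SVP.

Begin with the level whose name starts the same way as that of the geometry's own level. Set against B3LYP-D3(BJ)/def2-SVP, B3LYP/6-31G(d)//B3LYP-D3(BJ)/def2-SVP lowers the barrier, counted from the reactant at its lowest located minimum, by 2.2 kcal/mol, both in electronic energy in the gas phase.

Then comes the level with a different name in both of its parts. Set against B3LYP-D3(BJ)/def2-SVP, ωB97M-V/def2-TZVP//B3LYP-D3(BJ)/def2-SVP moves the barrier, counted from the reactant at its lowest located minimum, by 0.4 kcal/mol, which counts as about the same, both in electronic energy in the gas phase.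

How high, then, is the barrier itself? Closing the ring through this saddle point costs a barrier of 20.6 kcal/mol in electronic energy above the reactant at its lowest located minimum at B3LYP-D3(BJ)/def2-SVP in the gas phase. Next in the same order, the step has a barrier of 18.4 kcal/mol in electronic energy above the reactant at its lowest located minimum at B3LYP/6-31G(d)//B3LYP-D3(BJ)/def2-SVP in the gas phase. The calculation then closes the series with a barrier of 20.2 kcal/mol in electronic energy above the reactant at its lowest located minimum at ωB97M-V/def2-TZVP//B3LYP-D3(BJ)/def2-SVP in the gas phase.

Now the two ends of the step, the azide on one side and the fused ring on the other. Between them the calculation finds a reaction energy of 1.4 kcal/mol in electronic energy between the separate, relaxed molecules of the two sides at B3LYP-D3(BJ)/def2-SVP in the gas phase. Next comes a reaction energy of -1.2 kcal/mol in electronic energy between the separate, relaxed molecules of the two sides at B3LYP/6-31G(d)//B3LYP-D3(BJ)/def2-SVP in the gas phase. The series ends with a reaction energy of -4.5 kcal/mol in electronic energy between the separate, relaxed molecules of the two sides at ωB97M-V/def2-TZVP//B3LYP-D3(BJ)/def2-SVP in the gas phase.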